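Start with the labels on this reaction and the bonds to be made and broken: `C[C:4](/[CH:8]=[C:1](/c1ccc(F)cc1)[CH:5]=[CH2:9])=[C:7]=O>>C[C:4]1=[CH:8][C:1](c2ccc(F)cc2)=[CH:5][CH2:9][C:7]1=O`. The step drawn here, read from left to right, is a six-electron ring closure of a dienylketene to a cyclohexa-2,4-dienone.

C7-C9 is the one bond to be made, and no bond has to be broken outright. The other five changes on the list are exchanges between double and single bonds along the carbon chain.

The reactant, `[CH2:9]=[CH:5]/[C:1](=[CH:8]\[C:4](C)=[C:7]=O)c1ccc(F)cc1`, is an open chain of six carbons that runs C7, C4, C8, C1, C5, C9. C7 is the ketene carbon: it carries no hydrogen, holds its oxygen by a double bond, and has a second double bond to C4. C4 bears a methyl group and is joined to C8 by a single bond. C8 carries one hydrogen and is double-bonded to C1. C1 carries no hydrogen; it bears the fluorophenyl group, with the fluorine para to the point of attachment, and is joined to C5 by a single bond. C5 carries one hydrogen and is double-bonded to C9, the methylene end of the chain. The two chain ends are C7 and C9, so these are the carbons to be joined.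

As C7-C9 forms, C7-C4 drops to a single bond, C4-C8 rises to a double bond, C8-C1 drops to a single bond, C1-C5 rises to a double bond, and C5-C9 drops to a single bond. No atom is gained or lost, and each carbon has the same number of hydrogens on both sides of the arrow.

The product, `C[C:4]1=[CH:8][C:1](c2ccc(F)cc2)=[CH:5][CH2:9][C:7]1=O`, has a new six-membered carbon ring. C7 is now a ring ketone carbon bonded to C4 and C9, and C9 is a ring methylene carbon with its two hydrogens. The methyl group on C4 and the fluorophenyl group on C1 now stand on the ring's two carbon-carbon double bonds.

Counted from the minimum at the reactant end of the path; in this class one molecule passes through the saddle point; all at B3LYP-D3(BJ)/def2-SVP, geometries and harmonic frequencies too, as an ideal gas at 298.15 K and 1 atm. Added here are the changes in zero-point energy and thermal enthalpy and the entropy term, which is minus the temperature times the change in entropy. This reaction's barrier: 6.4 kcal/mol in electronic energy, 7.1 kcal/mol in free energy; the correction is +0.7 kcal/mol. By itself the entropy term is +1.7 kcal/mol: on one molecule's way to the saddle point, translation and nearly all rotation stay as they were. 53 reactions counted for the class: a median correction of +1.0 kcal/mol, four in five between +0.6 kcal/mol and +1.2 kcal/mol; here it lies inside that range. Adding 1.0 kcal/mol to the electronic barrier of each of these reactions gave the one in free energy to within 0.4 kcal/mol in at least four cases in five: the margin to keep. 6.4 kcal/mol plus 1.0 kcal/mol makes 7.4 kcal/mol; computed: 7.1 kcal/mol; the gap, 0.3 kcal/mol, lies inside the margin.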